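The groups at the reacting atoms can be read straight from the reaction as drawn, `COC(=O)C[C:5]1=[N:3][C@H:8](C)[CH2:2]1>>COC(=O)C[C:5](/[N:3]=[CH:8]/C)=[CH2:2]`: C8 carries a methyl group and one hydrogen, C2 is a ring methylene with two hydrogens, C5 carries a methylene linked to a methyl ester, and N3 carries no substituent. The step drawn here, read from left to right, is a four-electron ring opening of a 1-azetine. The reactant `COC(=O)C[C:5]1=[N:3][C@H:8](C)[CH2:2]1` is a four-membered ring of the atoms C5, N3, C8 and C2, in which C5-N3 is the one double bond and the other three ring bonds are single. C8 is the one stereocentre of the reactant. The carbonyl carbon of the ester is separated from C5 by the side-chain methylene, so it lies outside the set of reacting atoms. Four bonds change. C2-C8 breaks, and the four-membered ring opens there. C2-C5 rises to a double bond, N3-C8 rises to a double bond, and C5-N3 drops to a single bond, all in the same step. No pair of unbonded atoms becomes bonded, and no hydrogen shifts from one atom to another. The product `[CH2:2]=[C:5](CC(=O)OC)/[N:3]=[CH:8]/C` is an open chain in which the reacting atoms stay joined in the order C2, C5, N3, C8, with two double bonds linked by the single bond C5-N3. C2 is now a terminal methylene, and C8 is a trigonal carbon bearing one hydrogen and the methyl group, with its stereocentre gone and the new double bond drawn with the methyl group trans to C5. The geometries come from B3LYP-D3(BJ)/def2-SVP; the barriers, electronic energies in the gas phase, count from the reactant at its lowest located minimum. 33.1 kcal/mol at B3LYP-D3(BJ)/def2-SVP, 31.4 kcal/mol at B3LYP-D3(BJ)/def2-TZVP: this step's barrier moves by -1.7 kcal/mol between the two. That move has a median of -1.3 kcal/mol in its class (328 steps computed alike) and runs from -1.7 kcal/mol to -0.7 kcal/mol in eight of ten: this step lies at the lower edge of that span. A next step of this class computed alike: its barrier at B3LYP-D3(BJ)/def2-SVP plus the class's median, give or take 0.6 kcal/mol, is what to expect at B3LYP-D3(BJ)/def2-TZVP: it held in eight of ten or more of these steps. For this step the sum is 31.8 kcal/mol and the barrier at B3LYP-D3(BJ)/def2-TZVP 31.4 kcal/mol: 0.4 kcal/mol apart, within the allowance.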